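The forecaster saw the two drawn molecules, the product, the bonds that change and the method to be used; it saw no energy, no geometry and no bond order. The whole step is `C/[CH:4]=[O+:1]/[O-:5].N[C:8](=O)[CH3:6]>>C[CH:4]([O:1][O:5][C:8](N)=O)[CH3:6]`. To fix the names, partner A is `C/[CH:4]=[O+:1]/[O-:5]`, which bears O1, C4 and O5, and partner B is `[CH3:6][C:8](N)=O`, which bears C6 and C8. As drawn, O1 carries a formal positive charge and O5 a formal negative one. A methyl group and an amino group sit on C8. In the product the methyl carbon C6 has moved onto C4, and C8 hangs on O5. C8-O5 forms, C4-C6 forms, and C6-C8 breaks.

The forecaster reasoned that C4 should accept the methyl carbon while O5 should attack C8. It thought that cutting a plain single bond between a saturated carbon and an acyl carbon would be hard. It argued that this bond should have no polarity that helps a methyl group leave. In the forecaster's view the nitrogen lone pair would feed electrons to C8, so that C8 should be a poor target for O5. It pictured the methyl carbon being handed over inside a small ring, where overlap would be poor. The forecaster concluded that the climb should be very costly. On geometry, it expected C4-C6 to be still long at the top, since C6 would be shared between two carbons there. It expected the carbon-oxygen contact to be the tighter of the two new ones. With three bonds changing at once and such a climb, the forecaster judged that the top should lie midway along the path.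

Now to the computed structure at the top of the path. The new carbon-oxygen contact comes out as C8-O5 measuring 1.70 Å at the transition state. On that distance, the forecast of 1.95 Å for C8-O5 was 0.25 Å too long. The incoming methyl carbon is found with C4-C6 measuring 2.19 Å. The forecast of 2.20 Å for C4-C6 was 0.01 Å too long, which counts as a hit. The old carbon-carbon bond of partner B shows C6-C8 measuring 1.94 Å, beside C6-C8 measuring 1.51 Å at the reactant end of the path. The saddle point has a single imaginary frequency of 663i cm-1, and within that motion C6-C8 makes up 55% of the stretching of the three forming and breaking bonds in the imaginary mode.

How far have the bonds come? A word on definitions: charges are IAO charges and bond orders are Wiberg bond orders in the IAO basis, at B3LYP-D3(BJ)/def2-SVP. For the oxygen end, C8-O5 has made 55% of its change in bond order at the transition state. For the methyl transfer, C4-C6 has made 35% of its change in bond order, and for the old bond, C6-C8 has made 46% of its change in bond order. Over the set, the three forming and breaking bonds have made 45% of their change in bond order on average. As to where the saddle point lies, the blind forecast that the transition state would be central holds: the saddle point is central.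

What does it cost? The convention comes first: what follows is electronic energy at ωB97M-V/def2-TZVP on geometries from B3LYP-D3(BJ)/def2-SVP in the gas phase wherever nothing else is named, with each barrier counted from the complex of the two partners. Splitting the climb into parts, the 10.4 kcal/mol of electronic energy to distort partner A, the 55.6 kcal/mol of electronic energy to distort partner B and the electronic interaction energy of -25.6 kcal/mol between them add up to the barrier of 40.4 kcal/mol in electronic energy above the separated molecules at B3LYP-D3(BJ)/def2-SVP in the gas phase. From the top the path leads to the peroxide with a -47.5 kcal/mol reaction energy in electronic energy between the minima at the two ends of the path at ωB97M-V/def2-TZVP//B3LYP-D3(BJ)/def2-SVP in the gas phase. The climb itself is a 51.9 kcal/mol barrier in electronic energy above the complex of the two partners at ωB97M-V/def2-TZVP//B3LYP-D3(BJ)/def2-SVP in the gas phase. For the height, the blind forecast of 52.0 kcal/mol for the barrier in electronic energy above the complex of the two partners at ωB97M-V/def2-TZVP//B3LYP-D3(BJ)/def2-SVP in the gas phase was 0.1 kcal/mol too high, which counts as a hit.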